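Notes to self on the ring-opening of `C[c:6]1[n:1][o:3][c:7](=O)[o:4]1`. Start with what the drawing shows. The ring has five atoms: C6, N1, O3, C7 and O4. C6 carries a methyl group and sits between N1 and O4. C7 carries a carbonyl oxygen outside the ring and sits between the two ring oxygens O3 and O4. N1 is bonded to O3. The products are `C[C:6]#[N+:1][O-:3]` and `O=[C:7]=[O:4]`, so the ring falls into a three-atom part and a two-atom part. O3-C7 breaks and C6-O4 breaks. No new bond appears between atoms that were apart. C7-O4 rises to a double bond in the small product, C6-N1 rises to a triple bond in the other, and the reacting atoms at the transition state form a ring of five atoms.

What would one expect with only these drawings in hand? The forecaster reasoned that the fragmentation should cost energy, because it would give a high-energy dipole and a partner that should be reluctant to add back. The forecaster concluded that the transition state should therefore be late. On the sequence, the forecaster thought about the reverse addition, in which O3 should attack C7 at the start and C6 should bond to O4 at the end. The forecaster inferred that in the forward direction C6-O4 should lengthen before O3-C7. The forecaster argued that the charges would be better placed this way, and that the methyl group on C6 should help slightly. The forecaster expected no intermediate, because it thought that charge separation would stay too small to make a minimum of its own. For the barrier the forecaster guessed a value from what such carbon dioxide losses should typically need.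

Conventions before any number: the level is B3LYP-D3(BJ)/def2-SVP in the gas phase and the energies are given in electronic energy, unless something else is named; a barrier is counted from the minimum at the reactant end of the path. Also, bond orders are Wiberg bond orders in the IAO basis.

Now along the path. The thing to look at near the reactant end is how the two ring bonds around C7 and C6 stand: 2% into the stretch of the path in which the bonds change, the electronic energy at B3LYP-D3(BJ)/def2-SVP in the gas phase stands at 3.9 kcal/mol above the minimum at the reactant end of the path; O3-C7 is 1.39 Å long (bond order 0.99), C6-O4 is 1.44 Å long (0.99).

Next, look at the same two bonds at the top of the profile. Where is that top? The transition state lies at 57% of the stretch of the path in which the bonds change. At that place, 57% into the stretch of the path in which the bonds change, the electronic energy at B3LYP-D3(BJ)/def2-SVP in the gas phase stands at 45.0 kcal/mol above the minimum at the reactant end of the path; O3-C7 is 1.84 Å long (bond order 0.41), C6-O4 is 2.03 Å long (0.28).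

On the position of the top: the blind forecast that the transition state would be late holds: judged by how far the bond changes have come, the transition state is late.

How far along does each bond reach its midpoint? The calculation gives that C6-O4 is half changed at 40% of the stretch of the path in which the bonds change, and that O3-C7 is half changed at 47% of that stretch. On the sequence: the blind forecast that C6-O4 would change before O3-C7 along the path has the numbers leaning for it: they put C6-O4 ahead, though not by enough on every measure for a firm call.

On the number of stages: the forecast that the path would run in one stage holds: the path runs in one stage.

Finally the height. For the path itself the calculation gives a barrier of 45.0 kcal/mol in electronic energy above the minimum at the reactant end of the path at B3LYP-D3(BJ)/def2-SVP in the gas phase. Beside it, on the same geometries, the calculation gives a barrier of 51.4 kcal/mol in electronic energy above the minimum at the reactant end of the path at ωB97M-V/def2-TZVP//B3LYP-D3(BJ)/def2-SVP in the gas phase. On the height: the blind forecast of 40.0 kcal/mol for the barrier in electronic energy above the minimum at the reactant end of the path at B3LYP-D3(BJ)/def2-SVP in the gas phase came out 5.0 kcal/mol too low.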